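In `C/[N:8]=[CH:1]/[CH-:3][N+:2]#[C:4]c1ccc(F)cc1>>C[n:8]1[cH:1][cH:3][n:2][c:4]1-c1ccc(F)cc1`, a methyl group sits on N8 and a fluorophenyl ring sits on C4, so each end of the reacting chain carries one substituent. As drawn, from left to right, this step is a ring closure of a C-imidoyl nitrile ylide to an imidazole. Between those ends lie C1 and C3, each bearing one hydrogen, and N2. The drawing places the formal negative charge on C3 and the formal positive charge on N2. N8 is doubly bonded to C1, and N2 is triply bonded to C4. The drawn product contains a five-membered ring. C4-N8 is the new bond that closes it. In the drawing, C4-N2 drops to a double bond, C1-N8 drops to a single bond and C3-C1 rises to a double bond. How close do the two chain ends stand at the transition state? How far has the new bond come there, and what has happened along the chain? Does either end change its charge?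

The optimised saddle point has C4-N8 at 2.63 Å at the transition state, and the closed ring has C4-N8 at 1.38 Å at the product end of the path. Charges are IAO charges and bond orders are Wiberg bond orders in the IAO basis, at B3LYP-D3(BJ)/def2-SVP. The new bond appears as C4-N8 with a bond order of 0.16 at the transition state, and C4-N8 has covered 7% of the way to its product bond order. Along the chain, the optimised structure has C4-N2 with a bond order of 2.19, C1-N8 with a bond order of 1.70 and C3-C1 with a bond order of 1.22. The transition state is early. The aryl-bearing end of the chain shows a charge of 0.02 e on C4 at the reactant end of the path and a charge of 0.19 e on C4 at the transition state. The methyl-bearing end shows a charge of -0.31 e on N8 at the reactant end of the path and a charge of -0.34 e on N8 at the transition state.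

How high is the barrier to this closure, and where does the step end? For the energies, unless something else is named, an energy here is an electronic energy at ωB97M-V/def2-TZVP on geometries from B3LYP-D3(BJ)/def2-SVP in the gas phase and a barrier is counted from the minimum at the reactant end of the path. The calculation places the climb at a 3.3 kcal/mol barrier in electronic energy above the minimum at the reactant end of the path at ωB97M-V/def2-TZVP//B3LYP-D3(BJ)/def2-SVP in the gas phase. What does a continuum medium do to the climb? At B3LYP-D3(BJ)/def2-SVP, in electronic energy, a conductor-like polarizable continuum model of acetonitrile in place of the gas phase moves the barrier, counted from the minimum at the reactant end of the path, by 0.9 kcal/mol: the two values count as about the same. The path ends at the closed ring, with a reaction energy that comes to -65.8 kcal/mol in electronic energy between the minima at the two ends of the path at ωB97M-V/def2-TZVP//B3LYP-D3(BJ)/def2-SVP in the gas phase.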